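Take this step and read the groups at its reacting atoms straight off the drawing: `COC(=O)[CH-:7][S@@+:9](C)[CH2:6][C:8](C(F)(F)C(F)(F)F)=[CH2:2]>>COC(=O)[C@H:7]([CH2:2][C:8](C(F)(F)C(F)(F)F)=[CH2:6])[S:9]C`. The step drawn here, read from left to right, is a [2,3]-sigmatropic rearrangement of an allylic sulfonium or ammonium ylide. What sits on C7? You find one hydrogen, a methyl ester group and the sulfur S9, and C7 carries the formal negative charge. And on S9? It carries the formal positive charge, and besides C7 it holds a methyl group and the methylene carbon C6, with its configuration specified in the drawing. What lies beyond C6? C6 is bonded to C8, and C8 bears a pentafluoroethyl group and a double bond to the terminal methylene carbon C2. So you are looking at one molecule, with both formal charges on adjacent atoms and an alkene attached to the sulfur through C6.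

Which bonds change between the two sides? C2-C7 forms, and C6-S9 breaks. C2-C8 drops to a single bond, and C8-C6 rises to a double bond. What is new in the product? It is a neutral molecule in which C7 bears a new carbon substituent, C2, and has its configuration specified in the drawing. S9 is now a neutral sulfide sulfur with two carbon substituents, the methyl group and C7. C6 is now the terminal methylene carbon of the alkene.

The two barriers told here count from the reactant at its lowest located minimum; in this class one molecule passes through the saddle point; all at B3LYP-D3(BJ)/def2-SVP in the gas phase, the geometries and harmonic frequencies too. The zero-point energy is the vibrational energy left at absolute zero; the saddle point's share less the starting point's is added to the electronic barrier. The electronic barrier of this step, 7.1 kcal/mol, becomes 6.2 kcal/mol with zero-point energy: the correction amounts to -0.9 kcal/mol. Among 67 steps of this class the correction runs from -1.5 kcal/mol to -0.6 kcal/mol in four cases of five, with -0.9 kcal/mol as its median; the step told here lies inside that range. To estimate a further step of this class, take 0.9 kcal/mol off its electronic barrier and expect to be within 0.6 kcal/mol, as for at least four in five counted steps. On this step the rule predicts 6.2 kcal/mol, the calculation finds 6.2 kcal/mol, 0.0 kcal/mol away, inside the margin.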